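`[Pd+:1](<-[OH:5][B-:2]1([c:4]2ccc(F)cc2)OCCO1)(<-[P:3](C(C)C)(C(C)C)C(C)C)[c:6]1cn(Cc2cccc(c2)F)c(=O)c(c1C)NC(=O)C1CCCCCC1`

Pd1 keeps the pyridone aryl at C6, the phosphine at P3 and the hydroxyl at O5 on both sides of the step. The diolate ring on B2 stays too. Here is the step: `[Pd+:1](<-[OH:5][B-:2]1([c:4]2ccc(F)cc2)OCCO1)(<-[P:3](C(C)C)(C(C)C)C(C)C)[c:6]1cn(Cc2cccc(c2)F)c(=O)c(c1C)NC(=O)C1CCCCCC1>>[Pd:1](<-[OH:5][B:2]1OCCO1)([c:4]1ccc(cc1)F)(<-[P:3](C(C)C)(C(C)C)C(C)C)[c:6]1cn(Cc2cc(ccc2)F)c(=O)c(NC(=O)C2CCCCCC2)c1C`. The step is a transmetalation from boron to palladium. Pd1-C4 forms and C4-B2 breaks. The phosphine is triisopropylphosphine, bound through P3. I read a formal plus charge on Pd1 and a formal minus charge on B2. B2 carries the fluorophenyl ring, O5 and both ring oxygens of the diolate. O5 bridges B2 and Pd1. At the start C4 is bound to B2 and already reaches the fourth site on Pd1. This is a single step of the cycle, from a complex taken as formed. That is my frame. Behind the structures and energies stands the neural network potential OrbMol v2.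

Working from the drawing alone, the forecaster read the start as a zwitterion held together by the bridge at O5, with the electron-rich C4 already leaning into the vacant site on Pd1 opposite P3. The forecaster reasoned that much of the reorganisation was done before the saddle point and that charge neutralisation would pull the aryl group, leaving as a carbanion-like fragment, over to the cationic metal. Against this the forecaster weighed the crowding from the isopropyl groups, the strain of placing the incoming aryl beside the aryl at C6, the para fluorine that weakened the nucleophilicity of C4 and the chelating diolate that kept boron Lewis acidic. The forecaster settled on a modest barrier. For the end the forecaster pictured a neutral diaryl palladium and a neutral boron held by a weak contact through O5, and judged that losing charge separation in the gas phase and gaining a strong metal-aryl bond would outweigh the lost bond from boron to carbon, giving clear exothermicity. At the transition state the forecaster placed Pd1-C4 only slightly beyond a finished metal-aryl bond and C4-B2 only moderately stretched, an early arrangement shared among boron, carbon and metal.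

I start at the metal. At the saddle point Pd1-C4 measures 2.15 Å; it is 2.36 Å at the start and 2.04 Å at the end. For the forming bond at the transition state the forecast stood at 2.19 Å, 0.04 Å too long. I turn to the other bond. C4-B2 passes from 1.64 Å at the start to 2.00 Å at the saddle. On the breaking bond at the transition state the forecaster said 1.85 Å, which is 0.15 Å too short. I look at boron next. At the transition state the sum of the three oxygen-boron-oxygen angles at B2 comes to 342°; it is 324° at the start and 360° at the end. B2-O5 measures 1.46 Å in the transition state, against 1.56 Å at the start and 1.39 Å at the end. I go back to the palladium frame. At the transition state C4 stands opposite P3, and O5 opposite C6. Pd1-O5 is 2.12 Å at the start and 2.18 Å in the transition state. Pd1-P3 reads 2.33 Å in the transition state, against 2.26 Å at the start and 2.40 Å at the end. Pd1-C6 stays at 1.99 Å throughout. The potential approximates ωB97M-V/def2-TZVPD. I come to the energies.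

Gas-phase electronic energy is meant, counted from the starting minimum, unless noted. This step has a 12.9 kcal/mol barrier in electronic energy. The path started from one starting conformer. The guess of 11.0 kcal/mol for the barrier in electronic energy came out 1.9 kcal/mol too low. The thermal correction gives a barrier of 12.2 kcal/mol in free energy at 298 K, low modes treated after Grimme. The end lies 1.3 kcal/mol above the start in electronic energy. In free energy at 298 K the end lies at 0.2 kcal/mol against the start. I also note a barrier of 11.6 kcal/mol in electronic energy for the way back. The guess for the end minus the start in electronic energy, -12.0 kcal/mol, came out 13.3 kcal/mol too low.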